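I begin with what the forecaster could see. It saw the two structures and the list of bonds that change. It saw the level and the medium. It saw no number of the calculation.

Here is the reaction as drawn: `CN[CH:6]([CH:5]=O)[CH:4]=[CH2:2]>>CN/[CH:6]=[CH:4]/[CH2:2][CH:5]=O`.

I read the left side. C6 carries the methylamino nitrogen, the formyl carbon C5 and the vinyl carbon C4. C4 is double-bonded to the terminal carbon C2. On the right, C5 sits on C2, and the double bond lies between C4 and C6. So C5-C6 breaks and C2-C5 forms. C2-C4 drops to a single bond. C6-C4 rises to a double bond. At the transition state the reacting atoms C5, C6, C4 and C2 form a ring of four atoms. I commit to that picture: the formyl carbon shifts across the vinyl group.

Now the forecaster's reasoning. The forecaster reasoned that the formyl carbon could keep partial bonding to both ends. It expected a strongly polarized transition state, with carbanion-like charge on the formyl fragment and allyl cation character on the three-carbon fragment. The forecaster argued that the nitrogen lone pair would feed the allylic fragment during the departure of C5. That push should bring the barrier well under that of an unassisted acyl shift. A four-center arrangement with two partial bonds would still cost energy. The forecaster concluded that the barrier would sit between those two pulls. The two partial bonds to the migrating carbon should be nearly balanced. The forecaster expected the breaking C5-C6 bond to be a little shorter than the forming C2-C5 bond. It concluded that the transition state would be central.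

Now I turn to the calculation. I fix the terms for the energies: barriers are counted from the minimum at the reactant end of the path; unless something else is named they are given in electronic energy, in the gas phase, at M06-2X/def2-TZVP//B3LYP-D3(BJ)/def2-SVP.

How high is the climb? The calculation gives a 60.4 kcal/mol barrier in electronic energy above the minimum at the reactant end of the path at M06-2X/def2-TZVP//B3LYP-D3(BJ)/def2-SVP in the gas phase. The blind forecast of 32.0 kcal/mol for the barrier in electronic energy above the minimum at the reactant end of the path at M06-2X/def2-TZVP//B3LYP-D3(BJ)/def2-SVP in the gas phase lies 28.4 kcal/mol under the calculated value.

Where does the step end? The path closes with a reaction energy of -10.1 kcal/mol in electronic energy between the minima at the two ends of the path at M06-2X/def2-TZVP//B3LYP-D3(BJ)/def2-SVP in the gas phase. As for the shape of the profile, the path has a single stage.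

I go to the geometry. The optimised structure has a single imaginary frequency of 914i cm-1. Of the stretching of the two forming and breaking bonds in the imaginary mode, C2-C5 makes up 62%.

I take the new bond next. It ends as C2-C5 at 1.51 Å at the product end of the path. The saddle structure holds C2-C5 at 2.09 Å at the transition state. The forecast of 2.25 Å for C2-C5 is 0.16 Å longer than the calculated value.

Then the bond that breaks. It begins as C5-C6 at 1.53 Å at the reactant end of the path. Next comes C5-C6 at 2.05 Å at the transition state. For this distance, the forecast of 2.15 Å for C5-C6 is 0.10 Å longer than the calculated value and counts as a hit. I set the two side by side: C5-C6 at the transition state, 2.05 Å, is shorter than C2-C5, 2.09 Å.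

Lengths alone leave me short of the electrons, so I need bond orders. I settle their meaning: charges are IAO charges and bond orders are Wiberg bond orders in the IAO basis, at B3LYP-D3(BJ)/def2-SVP.

The pair around the formyl carbon shows a C2-C5 bond order of 0.42 at the transition state and a C5-C6 bond order of 0.40. The vinyl pair shows a C6-C4 bond order of 1.25 and a C2-C4 bond order of 1.31.

How far have the two main bonds come? C2-C5 stands at 43% of its change in bond order, and C5-C6 stands at 60% of its change in bond order. At the transition state, C5-C6 is further along than C2-C5. On average the two forming and breaking bonds stand at 51% of their change in bond order at the transition state.

Last question, the look of the saddle: the blind forecast that the transition state would be central holds: this is a central transition state.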